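Ethyl member: `CC[N:4]1[CH2:3][CH2:5][C:2]1=O>>CC[N:4]=[C:2]=O.[CH2:3]=[CH2:5]`. 4-(methoxycarbonyl)phenyl member: `COC(=O)c1ccc([N:4]2[CH2:3][CH2:5][C:2]2=O)cc1>>COC(=O)c1ccc([N:4]=[C:2]=O)cc1.[CH2:3]=[CH2:5]`.

Each of the two reactions drawn here, read from left to right, is a [2+2] cycloreversion of a beta-lactam to an alkene and an isocyanate.

Same in both: the reacting core. Each reactant is a beta-lactam, a four-membered ring of one nitrogen and three carbons, with one of those carbons carrying a doubly bonded oxygen. Labels, walking round the ring: N4 is the ring nitrogen, C3 is the methylene carbon bonded to it, C5 is the next methylene carbon, and C2 is the carbonyl carbon, which closes the ring back onto N4. Two bonds break, C5-C2 and C3-N4. No new bond forms between atoms that were apart. Across what remains, C5-C3 rises to a double bond and N4-C2 rises to a double bond. The oxygen stays on C2.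

The one thing that differs is the group on N4, and N4 is itself a reacting atom, so the change sits directly on an atom whose bonds change. In the ethyl member that group is a two-carbon chain, attached through its methylene carbon. In the 4-(methoxycarbonyl)phenyl member it is a benzene ring attached through one ring carbon, with a methyl ester on the ring carbon para to N4.

Products: C3 and C5 leave as ethene, the same alkene from both members. N4, C2 and the oxygen make up the isocyanate, which still carries the member's group on N4.

A barrier means, for both members, the height above the reactant at its lowest located minimum; the kind of energy and the level stay the same throughout: electronic energy, at B3LYP-D3(BJ)/def2-SVP; the geometries come from the gas phase for both media; no lower barrier is named where the two lie within 1.0 kcal/mol.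

The barriers in the gas phase are 58.6 kcal/mol for the ethyl member and 58.5 kcal/mol for the 4-(methoxycarbonyl)phenyl member, a gap of 0.1 kcal/mol: too close to call.

In a conductor-like polarizable continuum model of acetonitrile the calculation gives 60.1 kcal/mol for the ethyl member and 58.7 kcal/mol for the 4-(methoxycarbonyl)phenyl member; the 4-(methoxycarbonyl)phenyl member's is the lower by 1.4 kcal/mol.

From the gas phase to the conductor-like model of acetonitrile the ethyl member's barrier moves by +1.5 kcal/mol and the 4-(methoxycarbonyl)phenyl member's by +0.2 kcal/mol; the 4-(methoxycarbonyl)phenyl member's barrier less the ethyl member's makes a gap of -0.1 kcal/mol before the change and of -1.4 kcal/mol after, a move of 1.3 kcal/mol.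

With 41 pairs of 32 reactions of this class counted, barriers move by 0.7 kcal/mol in the median, gaps by 0.9 kcal/mol, each taken without its sign; in eight of ten pairs the gap moves by 1.3 kcal/mol at most; of the 12 pairs whose gap is called in the gas phase, the order in the conductor-like model of acetonitrile is the same in 12, the reverse in none and too close to call in none; the class's count takes in this pair too.

With a further pair of the class in view, carry the gap over from the gas phase to the conductor-like model of acetonitrile unchanged and allow 1.3 kcal/mol, which covers eight cases of ten; a barrier's own median move, 0.7 kcal/mol, does not exceed a gap's 0.9 kcal/mol; how true the continuum model is lies outside these numbers.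

Here the gap moves by 1.3 kcal/mol, which is within the allowance of 1.3 kcal/mol; too close to call in the gas phase, the pair's order is called in the conductor-like model of acetonitrile: the 4-(methoxycarbonyl)phenyl member has the lower barrier.

How often such an estimate holds was counted on some computed cases of the class; for further cases it may hold less often.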